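All four paths start from the same two molecules, the diene `CO[c:9]1o[cH:5][cH:2][cH:1]1` and the dienophile `COC(OC)[CH:6]=[O:8]`. The diene is a five-membered ring of four carbons and one oxygen: C9 carries the methoxy group, C1 and C2 come next around the ring, then C5, and the ring oxygen links C5 back to C9. In the dienophile, C6 carries the dimethoxymethyl group and is double-bonded to O8. Whichever way the two molecules meet, C5 and C9 of the diene take up C6 and O8 of the dienophile, and the reacting atoms form a ring of six atoms at the transition state. In every product C1-C2 rises to a double bond, C5-C2 and C1-C9 each drop to a single bond, and C6-O8 drops to a single bond.

Which atoms pair up? Two pairings are open. In the meta pairing, C5-C6 forms and C9-O8 forms, as drawn for the exo meta path: `CO[c:9]1o[cH:5][cH:2][cH:1]1.COC(OC)[CH:6]=[O:8]>>COC(OC)[C@H:6]1[C@H:5]2O[C@:9](OC)([CH:1]=[CH:2]2)[O:8]1`. In the ortho pairing, C9-C6 forms and C5-O8 forms, as drawn for the exo ortho path: `CO[c:9]1o[cH:5][cH:2][cH:1]1.COC(OC)[CH:6]=[O:8]>>COC(OC)[C@H:6]1[C@@:9]2(OC)O[C@H:5]([CH:2]=[CH:1]2)[O:8]1`. Each pairing also comes under two names, exo and endo, which go by the dimethoxymethyl group. That gives four products: exo meta `COC(OC)[C@@H]1O[C@@]2(OC)C=C[C@@H]1O2`, exo ortho `COC(OC)[C@@H]1O[C@H]2C=C[C@]1(OC)O2`, endo ortho `COC(OC)[C@H]1O[C@H]2C=C[C@]1(OC)O2` and endo meta `COC(OC)[C@H]1O[C@@]2(OC)C=C[C@@H]1O2`.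

How far have the new bonds come at each transition state? The bond orders are of Wiberg's kind, in the IAO basis, at B3LYP-D3(BJ)/def2-SVP. Start with the meta pairing, where C5-C6 and C9-O8 are the bonds to watch. The optimised structure has lengths of 1.83 Å for C5-C6 and 2.22 Å for C9-O8 at the transition state of the exo meta path, and the two forming bonds have made 44% of their change in bond order on average. Its endo partner shows lengths of 1.81 Å for C5-C6 and 2.20 Å for C9-O8 at the transition state of the endo meta path, and the two forming bonds have made 45% of their change in bond order on average. The ortho pairing brings C9-C6 and C5-O8 into play. Here the calculation has lengths of 1.93 Å for C9-C6 and 1.96 Å for C5-O8 at the transition state of the exo ortho path, and the two forming bonds have made 51% of their change in bond order on average. Its endo partner shows lengths of 1.94 Å for C9-C6 and 2.00 Å for C5-O8 at the transition state of the endo ortho path, and the two forming bonds have made 50% of their change in bond order on average.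

How high is the barrier on each path? What follows is electronic energy at ωB97M-V/def2-TZVP on geometries from B3LYP-D3(BJ)/def2-SVP in the gas phase, with each barrier counted from the separated molecules, wherever nothing else is named. Across the four paths, in rising order of the barrier in electronic energy above the separated molecules at ωB97M-V/def2-TZVP//B3LYP-D3(BJ)/def2-SVP in the gas phase: the exo meta path, 10.6 kcal/mol, and the endo meta path, 10.7 kcal/mol, about the same; the endo ortho path, 21.1 kcal/mol, and the exo ortho path, 21.9 kcal/mol, about the same.

What do the two meta paths show side by side? The barrier in electronic energy above the separated molecules at ωB97M-V/def2-TZVP//B3LYP-D3(BJ)/def2-SVP in the gas phase of the endo meta path and that of the exo meta path lie 0.1 kcal/mol apart, which counts as about the same. The exo meta path and the endo meta path lie too close to name a winner.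

And across the fork in pairing? Within the exo name, the barrier in electronic energy above the separated molecules at ωB97M-V/def2-TZVP//B3LYP-D3(BJ)/def2-SVP in the gas phase of the exo ortho path lies 11.3 kcal/mol above that of the exo meta path. Set beside the endo ortho path, the barrier in electronic energy above the separated molecules at ωB97M-V/def2-TZVP//B3LYP-D3(BJ)/def2-SVP in the gas phase of the exo meta path lies 10.5 kcal/mol below that of the endo ortho path.

How evenly do the two forming bonds share the change at each transition state? In rising order of the synchronicity at the transition state: the endo meta path, 0.56, and the exo meta path, 0.56, about the same; the endo ortho path, 0.82, and the exo ortho path, 0.85, about the same.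

Which of the two new bonds has come further on each meta path? In the calculation, C5-C6 is further along than C9-O8 at the transition state of the exo meta path, and C5-C6 is further along than C9-O8 at the transition state of the endo meta path.

Where along the path do the saddle points stand? The transition state is central in all four paths.

Does the share of change made by the forming bonds at the transition state go along with the barrier? Among the four paths, in every pair that differs in both, the lower barrier in electronic energy above the separated molecules at ωB97M-V/def2-TZVP//B3LYP-D3(BJ)/def2-SVP in the gas phase goes with the smaller mean share of their change in bond order that the two forming bonds have made at the transition state; in one further pair the barrier differs though that share does not.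

Now the reaction energies. For the four products, in rising order of the reaction energy in electronic energy between the separate, relaxed molecules of the two sides at ωB97M-V/def2-TZVP//B3LYP-D3(BJ)/def2-SVP in the gas phase: the exo meta path, -11.2 kcal/mol; the endo meta path, -10.0 kcal/mol; the endo ortho path, -3.6 kcal/mol, and the exo ortho path, -3.3 kcal/mol, about the same.

Does the reaction energy go along with the barrier here? Among the four paths, in every pair that differs in both, the lower barrier in electronic energy above the separated molecules at ωB97M-V/def2-TZVP//B3LYP-D3(BJ)/def2-SVP in the gas phase goes with the lower reaction energy between the separate, relaxed molecules of the two sides.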